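`O=[N+]([O-])[C@@H:4]1[CH2:1][C:6](C(F)(F)F)=[N:3]1`

How much energy does it take to cut C1-C4 and open this small ring?

The step as drawn is `O=[N+]([O-])[C@@H:4]1[CH2:1][C:6](C(F)(F)F)=[N:3]1>>O=[N+]([O-])/[CH:4]=[N:3]\[C:6](C(F)(F)F)=[CH2:1]`. As drawn, from left to right, this step is a four-electron ring opening of a 1-azetine.

Start with the left side. The ring has four atoms, in the order C1, C6, N3 and C4. C1 is a methylene carbon. C4 carries the nitro group and one hydrogen. C6 carries the trifluoromethyl group and is joined to N3 by a double bond.

Now the right side, where the ring is gone and an open chain runs from C1 through C6 and N3 to C4. To get there, C1-C4 breaks. C1-C6 rises to a double bond, N3-C4 rises to a double bond, and C6-N3 drops to a single bond. The nitro group therefore sits at one end of the bond that breaks, and the trifluoromethyl group sits on the ring neighbour of the other end.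

That leaves several open questions. How long is C1-C4 at the saddle point? The path starts with C1-C4 measuring 1.55 Å at the reactant end of the path and reaches C1-C4 measuring 2.13 Å at the transition state.

How much of that bond is left there, and what has happened to the other three? The bond orders are of Wiberg's kind, in the IAO basis and the charges are IAO charges, at B3LYP-D3(BJ)/def2-SVP. The breaking bond shows a C1-C4 bond order of 0.53 at the transition state, and C1-C4 has made 48% of its change in bond order. Around the rest of the ring, the optimised structure has a C1-C6 bond order of 1.34, an N3-C4 bond order of 1.40 and a C6-N3 bond order of 1.48.

Where does that put the saddle point between the two ends? This is a central transition state. Does anything stop along the way? The path has a single stage.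

Does charge pile up on either end of the breaking bond as it parts? The path starts with -0.29 e on C1 at the reactant end of the path and 0.06 e on C4. The saddle point carries -0.28 e on C1 at the transition state and 0.06 e on C4.

Now for the cost, which is what a chemist planning to heat this compound wants to know. What follows is electronic energy at ωB97M-V/def2-TZVP on geometries from B3LYP-D3(BJ)/def2-SVP in the gas phase, with each barrier counted from the reactant at its lowest located minimum, wherever nothing else is named. The climb comes out as a barrier of 38.7 kcal/mol above the reactant at its lowest located minimum, in electronic energy at ωB97M-V/def2-TZVP//B3LYP-D3(BJ)/def2-SVP in the gas phase.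

Does a surrounding medium change that figure? The barrier, counted from the reactant at its lowest located minimum, rises by 1.5 kcal/mol on the way from the gas phase into the SMD (solvation model based on density) continuum model of acetonitrile, at B3LYP-D3(BJ)/def2-SVP, in electronic energy.

And where does the step end? The open chain lies at a 0.8 kcal/mol reaction energy between the reactant and the product, each at its lowest located minimum, in electronic energy at ωB97M-V/def2-TZVP//B3LYP-D3(BJ)/def2-SVP in the gas phase.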